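What does each side of the step `CN(C)C(=O)[C@H:8]([CH3:1])[Se@:6](C)=[O:5]>>CN(C)C(=O)[CH:8]=[CH2:1].C[Se:6][OH:5]` consist of, and which bonds between the named atoms are new or gone?

As drawn, from left to right, this step is a selenoxide syn elimination.

C8 carries the dimethylamide carbonyl group and is joined to Se6, the selenium atom that holds O5 by a double bond and also bears a methyl group. C1, next to C8, is a methyl carbon, and H1 is one of its three hydrogens. The left side is a single molecule, `[CH3:1][C@@H:8](C(=O)N(C)C)[Se@:6](C)=[O:5]`, in which C8 and Se6 are both stereocentres as drawn. The right side holds two molecules. One is `[CH2:1]=[CH:8]C(=O)N(C)C`, a dimethylamide whose C1 is a terminal methylene. The other is `C[Se:6][OH:5]`, in which selenium bears a hydroxyl group made up of O5 and the former H1. Neither C8 nor Se6 is a stereocentre on this side. The H1-O5 bond is new. The H1-C1 bond breaks, and the C8-Se6 bond breaks. C1-C8 rises to a double bond, and Se6-O5 drops to a single bond. At the transition state the reacting atoms form a ring of five atoms, and the shape is s-cis: the non-reacting carbonyl group on C8 has its oxygen on the same side of its bond to C8 as the forming double bond C1-C8.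

The level is B3LYP-D3(BJ)/def2-SVP in the gas phase, for geometries and harmonic frequencies too; in this class one molecule becomes two; for both reaction energies the reactant side's energy is taken off the product side's: a difference between the separate, relaxed molecules of the two sides. The correction of this step is -2.3 kcal/mol: its reaction energy is 8.1 kcal/mol in electronic energy and 5.8 kcal/mol with zero-point energy. The correction is a change in zero-point energy, the energy that every vibration keeps even at absolute zero: two molecules made from one have fewer vibrations together than the one had. Leaving the class aside and counting all 8,144 computed steps in which one molecule becomes two, none larger than 24 non-hydrogen atoms, the median of the corrections is -3.8 kcal/mol and four in five fall between -5.0 kcal/mol and -2.4 kcal/mol; so a step of no known class is estimated by its electronic reaction energy less 3.8 kcal/mol, with 1.4 kcal/mol as the margin. In this class by itself 106 steps are counted: a median correction of -2.3 kcal/mol, with four in five from -2.7 kcal/mol to -1.9 kcal/mol; this step's own correction lies inside that range. For a further step of the class: take 2.3 kcal/mol off its electronic reaction energy to obtain the one with zero-point energy; margin 0.4 kcal/mol (how far that range reaches from its median); what the margin covers is the correction's spread, not the error of a reaction energy. Worked on this step, the rule by the count of molecules gives 4.3 kcal/mol; computed: 5.8 kcal/mol; 1.5 kcal/mol apart, outside the count's margin of 1.4 kcal/mol. The class's rule on this step: 8.1 kcal/mol less 2.3 kcal/mol gives 5.8 kcal/mol, which is the computed value to the tenth; of the two the class's rule lands nearer.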